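Read the groups off the drawing in `Clc1ccc([C:7]#[N+:6][S-:8])cc1.c1csc([CH:2]=[CH2:3])n1>>Clc1ccc([C:7]2=[N:6][S:8][C@H:2](c3nccs3)[CH2:3]2)cc1`. A para-chlorophenyl ring sits on C7, the carbon end of the chain of C7, N6 and S8, and the formal plus charge stands on N6 with the formal minus on S8. On the alkene, C2 carries one hydrogen and a thiazole ring, joined through the ring carbon between its nitrogen and its sulfur. Only hydrogens sit on C3, a methylene end.

Comparing the two sides of the drawing, C7-C3 forms and S8-C2 forms. C3-C2 drops to a single bond, and the triple link between C7 and N6 is drawn as a double link in the product. The product is a five-membered ring through C7, N6, S8, C2 and C3, with the thiazole still on C2 and the aryl group still on C7. The step drawn here, read from left to right, is a 1,3-dipolar cycloaddition of a nitrile sulfide to an alkene.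

The saddle point and the minima on both sides were optimised at B3LYP-D3(BJ)/def2-SVP in the gas phase. Every other level here is a single point on those structures: the atoms stay put and only the energy is worked out again. If I quote a barrier for this one saddle point, how much depends on the level I name beside it? And how much for the energy of the whole step?

To set the terms, unless something else is named, an energy here is an electronic energy at B3LYP-D3(BJ)/def2-SVP in the gas phase, and a barrier is counted from the separated molecules.

For the first single point, going from B3LYP-D3(BJ)/def2-SVP to B3LYP/6-31G(d)//B3LYP-D3(BJ)/def2-SVP, in electronic energy in the gas phase, raises the barrier, counted from the separated molecules, by 10.1 kcal/mol. The second one drops only the dispersion correction: going from B3LYP-D3(BJ)/def2-SVP to B3LYP/def2-SVP//B3LYP-D3(BJ)/def2-SVP, in electronic energy in the gas phase, raises the barrier, counted from the separated molecules, by 9.7 kcal/mol. The third swaps the functional: going from B3LYP-D3(BJ)/def2-SVP to ωB97X-D/def2-SVP//B3LYP-D3(BJ)/def2-SVP, in electronic energy in the gas phase, raises the barrier, counted from the separated molecules, by 4.7 kcal/mol. The last swaps the basis set as well: going from B3LYP-D3(BJ)/def2-SVP to ωB97X-D/def2-TZVP//B3LYP-D3(BJ)/def2-SVP, in electronic energy in the gas phase, raises the barrier, counted from the separated molecules, by 7.2 kcal/mol.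

Now the barriers themselves. With the saddle point and the minima on both sides kept as optimised at B3LYP-D3(BJ)/def2-SVP, the barrier in electronic energy above the separated molecules in the gas phase comes to 2.1 kcal/mol at B3LYP-D3(BJ)/def2-SVP, 12.2 kcal/mol at B3LYP/6-31G(d), 11.7 kcal/mol at B3LYP/def2-SVP, 6.8 kcal/mol at ωB97X-D/def2-SVP and 9.3 kcal/mol at ωB97X-D/def2-TZVP.

That leaves the step as a whole, from the two starting molecules to the ring. The calculation has a -42.9 kcal/mol reaction energy in electronic energy between the separate, relaxed molecules of the two sides at B3LYP-D3(BJ)/def2-SVP in the gas phase. The first single point gives a -33.3 kcal/mol reaction energy in electronic energy between the separate, relaxed molecules of the two sides at B3LYP/6-31G(d)//B3LYP-D3(BJ)/def2-SVP in the gas phase. The second comes out with a -32.9 kcal/mol reaction energy in electronic energy between the separate, relaxed molecules of the two sides at B3LYP/def2-SVP//B3LYP-D3(BJ)/def2-SVP in the gas phase. The third gives a -49.8 kcal/mol reaction energy in electronic energy between the separate, relaxed molecules of the two sides at ωB97X-D/def2-SVP//B3LYP-D3(BJ)/def2-SVP in the gas phase. The last single point gives a -46.9 kcal/mol reaction energy in electronic energy between the separate, relaxed molecules of the two sides at ωB97X-D/def2-TZVP//B3LYP-D3(BJ)/def2-SVP in the gas phase.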